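A four-membered ring of reacting atoms: the forecaster thought of that at once, and it expected a costly transfer. I follow its line before I look at any number.

I start with the structure, `[H]/N=[CH:4]\[CH2:1][CH:3](N)[O:7]C`. C3 carries an amino group and the methoxy oxygen O7. C1 is the methylene carbon between C3 and the imine carbon C4. The products are `N[CH:3]=[CH2:1]` and `[H]/N=[CH:4]\[O:7]C`. So I read off the changes. C4-O7 forms. C1-C4 breaks. C3-O7 breaks. C3-C1 rises to a double bond. The oxygen moves from one carbon to the other, and the chain falls into two molecules.

Now the forecaster's reasoning on the barrier. It reasoned that a shift through four centres should overlap poorly and should cost a lot. It then argued that the substituents would ease this. The amino group on C3 was expected to push electrons toward C3 as the oxygen departs. The imine was expected to take up the arriving oxygen at C4, with its nitrogen accepting the electrons. The forecaster concluded that push and pull should bring the cost down from a prohibitive one to one that is still high.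

On geometry, the forecaster pictured an open ring. Both partial bonds at C4 should be long, it thought, and they should be balanced against each other. On position, the forecaster reasoned that the overall energy change would be small, so the saddle point should sit near the middle of the path.

That is the forecast. I turn to the calculation, geometry first.

I ask about the arriving oxygen. The optimised saddle point has a C4-O7 distance of 1.67 Å at the transition state, and the same contact ends as a C4-O7 distance of 1.34 Å at the product end of the path. On this contact, the blind forecast of 2.00 Å for C4-O7 at the transition state is 0.33 Å longer than the calculated value.

Next bond, the carbon-carbon bond that must go. It starts from a C1-C4 distance of 1.51 Å at the reactant end of the path and stands at a C1-C4 distance of 1.68 Å at the transition state. The forecast of 2.10 Å for C1-C4 is 0.42 Å longer than the calculated value.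

Third bond, the one the oxygen leaves. The calculation has a C3-O7 distance of 1.43 Å at the reactant end of the path and then a C3-O7 distance of 2.23 Å at the transition state. The forecaster committed to no length here, and I move on.

Lengths are one measure. I want to know how far each bond has come, and for that I need a convention: the charges are IAO charges and the bond orders are of Wiberg's kind, in the IAO basis, at B3LYP-D3(BJ)/def2-SVP. With it, I take the bonds one by one. For the departing oxygen, C3-O7 has made 81% of its change in bond order at the transition state. For the arriving oxygen, C4-O7 has made 53% of its change in bond order. For the carbon-carbon bond, C1-C4 has made 27% of its change in bond order. I also note that the bond order of C1-C4 at the transition state, 0.74, is larger than that of C3-O7, 0.17. The bond between C3 and C1 shows a bond order of 1.16 for C3-C1 at the transition state. The analysis of the bonds comes with a synchronicity of 0.74 at the transition state, and the path runs in one stage.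

Where does that place the saddle point? I take the mean: on average the three forming and breaking bonds stand at 54% of their change in bond order at the transition state. As to position, the blind forecast that the transition state would be central holds: the saddle point is central.

I check the motion at the top. The saddle point has a single imaginary frequency of 572i cm-1. Within that mode, of the stretching of the three forming and breaking bonds in the imaginary mode, C4-O7 makes up 48%.

Now energies. I fix the convention before anything else: unless something else is named, an energy here is an electronic energy at ωB97M-V/def2-TZVP on geometries from B3LYP-D3(BJ)/def2-SVP in the gas phase, and a barrier is counted from the minimum at the reactant end of the path. What do the two ends differ by? The calculation finds a reaction energy of 8.7 kcal/mol in electronic energy between the minima at the two ends of the path at ωB97M-V/def2-TZVP//B3LYP-D3(BJ)/def2-SVP in the gas phase.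

Then the climb itself. I look at two other functionals on the same geometries, to see the spread. One of them yields a barrier of 59.0 kcal/mol in electronic energy above the minimum at the reactant end of the path at B3LYP-D3(BJ)/def2-SVP in the gas phase. Another yields a barrier of 65.5 kcal/mol in electronic energy above the minimum at the reactant end of the path at M06-2X/def2-TZVP//B3LYP-D3(BJ)/def2-SVP in the gas phase. The value I am after comes out as a barrier of 64.6 kcal/mol in electronic energy above the minimum at the reactant end of the path at ωB97M-V/def2-TZVP//B3LYP-D3(BJ)/def2-SVP in the gas phase. For the height of the climb, the blind forecast of 38.0 kcal/mol for the barrier in electronic energy above the minimum at the reactant end of the path at ωB97M-V/def2-TZVP//B3LYP-D3(BJ)/def2-SVP in the gas phase lies 26.6 kcal/mol under the calculated value.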